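I start from the drawing: `C[C:8](C)(/[CH:7]=[CH:4]/CC#N)[S:9][C:1]#[N:5]>>C[C:8](C)=[CH:7][C@H:4](CC#N)[N:5]=[C:1]=[S:9]`. C8 carries two methyl groups and the sulfur S9, and it is joined to C7 of the alkene. C4, the other alkene carbon, carries a methylene group with a cyano group on it. S9 bears C1, and C1 is tied to N5 by a triple bond. The cyano group on the chain stands unchanged on both sides.

As drawn, from left to right, this step is a [3,3]-sigmatropic rearrangement of an allylic cyanate or thiocyanate to an isocyanate or isothiocyanate.

I commit to the bookkeeping. N5-C4 forms and S9-C8 breaks. C7-C4 drops to a single bond, C8-C7 rises to a double bond and C1-S9 rises to a double bond. N5-C1 is triple on the left and double on the right. At the transition state the reacting atoms form a ring of six atoms.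

Now, what is open? How high is the barrier? From which starting point do I count it? What do other levels give on the same structures? What does a continuum medium do to it?

I fix my terms now: energies are given in electronic energy at ωB97M-V/def2-TZVP//B3LYP-D3(BJ)/def2-SVP in the gas phase and a barrier is counted from the reactant at its lowest located minimum, unless something else is named. The climb comes out as a barrier of 24.2 kcal/mol in electronic energy above the reactant at its lowest located minimum at ωB97M-V/def2-TZVP//B3LYP-D3(BJ)/def2-SVP in the gas phase.

The reactant end of the path has a minimum of its own, and that is another starting point. Counted from there, the calculation gives a barrier of 23.5 kcal/mol in electronic energy above the minimum at the reactant end of the path at ωB97M-V/def2-TZVP//B3LYP-D3(BJ)/def2-SVP in the gas phase.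

Next I keep the structures and change the level. Level after level on the same structures (the saddle point and the minima on both sides, from B3LYP-D3(BJ)/def2-SVP), the barrier in electronic energy above the reactant at its lowest located minimum in the gas phase reads 14.8 kcal/mol at B3LYP-D3(BJ)/def2-SVP, 14.8 kcal/mol at B3LYP/6-31G(d), 23.0 kcal/mol at M06-2X/6-311+G(d,p), 19.4 kcal/mol at PBE0-D3(BJ)/def2-TZVP and 24.2 kcal/mol at ωB97M-V/def2-TZVP.

I set each one against the level of the geometry. From B3LYP-D3(BJ)/def2-SVP to B3LYP/6-31G(d)//B3LYP-D3(BJ)/def2-SVP the barrier, counted from the reactant at its lowest located minimum, moves by 0.0 kcal/mol: the two values count as about the same; both barriers are in electronic energy in the gas phase. Next, with B3LYP-D3(BJ)/def2-SVP as the reference, M06-2X/6-311+G(d,p)//B3LYP-D3(BJ)/def2-SVP gives a barrier, counted from the reactant at its lowest located minimum, that is 8.2 kcal/mol higher, in electronic energy in the gas phase. Then, with B3LYP-D3(BJ)/def2-SVP as the reference, PBE0-D3(BJ)/def2-TZVP//B3LYP-D3(BJ)/def2-SVP gives a barrier, counted from the reactant at its lowest located minimum, that is 4.6 kcal/mol higher, in electronic energy in the gas phase.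

The medium comes last: two continuum models, two solvents, four cases, and I take them one by one. To begin, the barrier, counted from the reactant at its lowest located minimum, moves by 0.2 kcal/mol on the way from the gas phase into a conductor-like polarizable continuum model of toluene, at B3LYP-D3(BJ)/def2-SVP, in electronic energy: the two values count as about the same. Next, the barrier, counted from the reactant at its lowest located minimum, falls by 1.1 kcal/mol on the way from the gas phase into the SMD (solvation model based on density) continuum model of toluene, at B3LYP-D3(BJ)/def2-SVP, in electronic energy. Then, with the solvent changed, the barrier, counted from the reactant at its lowest located minimum, moves by 0.4 kcal/mol on the way from the gas phase into a conductor-like polarizable continuum model of acetonitrile, at B3LYP-D3(BJ)/def2-SVP, in electronic energy: the two values count as about the same. Finally, the barrier, counted from the reactant at its lowest located minimum, falls by 1.5 kcal/mol on the way from the gas phase into the SMD (solvation model based on density) continuum model of acetonitrile, at B3LYP-D3(BJ)/def2-SVP, in electronic energy.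

Where does the step lead? The step shows a reaction energy of -12.1 kcal/mol in electronic energy between the minima at the two ends of the path at B3LYP-D3(BJ)/def2-SVP in the gas phase. The step has a reaction energy of -4.2 kcal/mol in electronic energy between the minima at the two ends of the path at ωB97M-V/def2-TZVP//B3LYP-D3(BJ)/def2-SVP in the gas phase.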